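`COC(=O)C[N:6]=[N+:8]=[N-:9].CCS(=O)(=O)[C:1]#[N:2]`

Which bonds change when the azide and the sulfonyl cyanide of this step combine, and what barrier does the step carry? In the azide, N6 bears a methylene group, and that methylene carbon stands between N6 and the carbonyl carbon of a methyl ester. N6 is bonded to N8, the formally positive middle nitrogen, and N8 to the formally negative terminal nitrogen N9. In the other molecule, the cyano carbon C1 is bonded directly to the sulfur of an ethylsulfonyl group, and that sulfur carries two oxygens and the ethyl chain. C1 is joined to N2 by a triple bond. The reaction as drawn is `COC(=O)C[N:6]=[N+:8]=[N-:9].CCS(=O)(=O)[C:1]#[N:2]>>CCS(=O)(=O)[c:1]1[n:6](CC(=O)OC)[n:8][n:9][n:2]1`. As drawn, from left to right, this step is a 1,3-dipolar cycloaddition of an organic azide to a cyano group. Two bonds form. N6-C1 joins the azide nitrogen that carries the methylene to the cyano carbon, and N9-N2 joins the terminal azide nitrogen to the cyano nitrogen. Nothing is lost from either molecule, and the product holds every atom of both. New in the product is a tetrazole ring of one carbon and four nitrogens. In that ring, C1 bears the ethylsulfonyl group and N6 bears the methylene of the ester side chain, while N2, N8 and N9 carry no substituent. Both barriers are electronic energies in the gas phase, counted from the separated molecules, on geometries from B3LYP-D3(BJ)/def2-SVP. From B3LYP-D3(BJ)/def2-SVP to B3LYP-D3(BJ)/def2-TZVP this step's barrier goes from 4.0 kcal/mol to 12.0 kcal/mol: by +8.0 kcal/mol. The moves of 31 steps computed alike in its class have the median +5.4 kcal/mol; eight of ten moves range from +4.5 kcal/mol to +7.5 kcal/mol: this step lies over the upper end of that span. The rule to carry over to a next step of this class computed alike: barrier at B3LYP-D3(BJ)/def2-SVP plus the class's median gives the barrier at B3LYP-D3(BJ)/def2-TZVP, within 2.1 kcal/mol for eight of ten or more of the steps counted. This step's own barriers, 4.0 kcal/mol at B3LYP-D3(BJ)/def2-SVP and 12.0 kcal/mol at B3LYP-D3(BJ)/def2-TZVP, differ by 8.0 kcal/mol; the sum comes to 9.4 kcal/mol with the median, 2.6 kcal/mol away: outside the allowance. This step belongs to the 31 steps counted.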